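`CC[O-:6].C#C[CH2:8][N+:2](C)(C)C`

The oxygen O6 of ethoxide carries the negative charge and one ethyl group. C8 is a methylene carbon that stands between the alkyne and the positively charged nitrogen N2, and N2 bears three methyl groups. The reaction as drawn is `CC[O-:6].C#C[CH2:8][N+:2](C)(C)C>>C#C[CH2:8][O:6]CC.C[N:2](C)C`. As drawn, from left to right, this step is a bimolecular nucleophilic substitution at an onium salt by an anion. O6-C8 forms and C8-N2 breaks, and the two sides end as the ether `C#CCOCC` and the neutral amine `CN(C)C`.

From these structures, the forecaster reasoned that an anion meeting a cation should give a neutral transition state and neutral products. It reasoned that a polar medium should stabilise the separated ions more than either of these. That penalty was expected to work against the reaction. Despite that penalty the forecaster expected the reaction to run downhill, because a strong carbon-oxygen bond should replace a weaker carbon-nitrogen bond and the alkoxide should lose its localised charge. For the barrier, the small linear alkyne should leave the backside approach to C8 open. Its pi system should conjugate with the developing orbital at C8 and lower the barrier. The departing amine should be a good neutral leaving group. The forecaster judged both quantities from the balance of the solvent penalty against these gains.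

The level is ωB97M-V/def2-TZVP//B3LYP-D3(BJ)/ma-def2-SVP (with p functions on hydrogen) in a conductor-like polarizable continuum model of acetonitrile, the energies are given in electronic energy and a barrier is counted from the separated molecules, unless something else is named; the geometries were optimised in that medium too. For the substitution at C8, the calculation gives a barrier that comes to 11.7 kcal/mol above the separated molecules, in electronic energy at ωB97M-V/def2-TZVP//B3LYP-D3(BJ)/ma-def2-SVP (with p functions on hydrogen) in a conductor-like polarizable continuum model of acetonitrile. The blind forecast of 14.0 kcal/mol for the barrier in electronic energy above the separated molecules at ωB97M-V/def2-TZVP//B3LYP-D3(BJ)/ma-def2-SVP (with p functions on hydrogen) in a conductor-like polarizable continuum model of acetonitrile lies 2.3 kcal/mol over the calculated value.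

The same saddle point can be quoted in other kinds of energy. Zero-point energy comes in next, and the step then has a barrier that comes to 10.6 kcal/mol above the separated molecules, in electronic energy with zero-point energy at ωB97M-V/def2-TZVP//B3LYP-D3(BJ)/ma-def2-SVP (with p functions on hydrogen) in a conductor-like polarizable continuum model of acetonitrile. Enthalpy gives the step a barrier that comes to 11.0 kcal/mol above the separated molecules, in enthalpy at ωB97M-V/def2-TZVP//B3LYP-D3(BJ)/ma-def2-SVP (with p functions on hydrogen) in a conductor-like polarizable continuum model of acetonitrile. The barrier, counted from the separated molecules, moves by 0.7 kcal/mol when enthalpy takes the place of electronic energy at B3LYP-D3(BJ)/ma-def2-SVP (with p functions on hydrogen) in a conductor-like polarizable continuum model of acetonitrile: the two values count as about the same. With free energy the step has a barrier that comes to 21.2 kcal/mol above the separated molecules, in free energy (harmonic, 1 atm) at ωB97M-V/def2-TZVP//B3LYP-D3(BJ)/ma-def2-SVP (with p functions on hydrogen) in a conductor-like polarizable continuum model of acetonitrile. The barrier, counted from the separated molecules, rises by 9.5 kcal/mol when free energy (harmonic, 1 atm) takes the place of electronic energy at B3LYP-D3(BJ)/ma-def2-SVP (with p functions on hydrogen) in a conductor-like polarizable continuum model of acetonitrile.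

The treatment of low modes after Grimme gives each vibration an entropy between that of a harmonic oscillator and that of a free rotor, closer to the rotor the softer the vibration, while zero-point energy and enthalpy stay harmonic. That treatment yields a barrier that comes to 22.2 kcal/mol above the separated molecules, in free energy (low modes after Grimme, 1 atm) at ωB97M-V/def2-TZVP//B3LYP-D3(BJ)/ma-def2-SVP (with p functions on hydrogen) in a conductor-like polarizable continuum model of acetonitrile. The last choice is the standard state. The harmonic treatment then yields a barrier that comes to 19.3 kcal/mol above the separated molecules, in free energy (harmonic, 1 M) at ωB97M-V/def2-TZVP//B3LYP-D3(BJ)/ma-def2-SVP (with p functions on hydrogen) in a conductor-like polarizable continuum model of acetonitrile. The treatment of low modes in turn comes out with a barrier that comes to 20.3 kcal/mol above the separated molecules, in free energy (low modes after Grimme, 1 M) at ωB97M-V/def2-TZVP//B3LYP-D3(BJ)/ma-def2-SVP (with p functions on hydrogen) in a conductor-like polarizable continuum model of acetonitrile.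

What remains is where the step leads. The path ends with a -22.0 kcal/mol reaction energy between the minima at the two ends of the path, in electronic energy at ωB97M-V/def2-TZVP//B3LYP-D3(BJ)/ma-def2-SVP (with p functions on hydrogen) in a conductor-like polarizable continuum model of acetonitrile. The geometry method shows a -19.3 kcal/mol reaction energy between the minima at the two ends of the path, in electronic energy at B3LYP-D3(BJ)/ma-def2-SVP (with p functions on hydrogen) in a conductor-like polarizable continuum model of acetonitrile. The whole step carries a -31.5 kcal/mol reaction energy between the separate, relaxed molecules of the two sides, in electronic energy at ωB97M-V/def2-TZVP//B3LYP-D3(BJ)/ma-def2-SVP (with p functions on hydrogen) in a conductor-like polarizable continuum model of acetonitrile. The blind forecast of -32.0 kcal/mol for the reaction energy in electronic energy between the separate, relaxed molecules of the two sides at ωB97M-V/def2-TZVP//B3LYP-D3(BJ)/ma-def2-SVP (with p functions on hydrogen) in a conductor-like polarizable continuum model of acetonitrile lies 0.5 kcal/mol under the calculated value and counts as a hit.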